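`C[C:3](C)=[CH:2][C:8](=[O:9])[NH:5]C`

What does this amide do in this step, and what barrier stands in its way?

The carbonyl carbon C8 carries O9 and the methylamino nitrogen N5; its neighbour C2 bears one hydrogen and is double-bonded to C3, which carries two methyl groups: `C[C:3](C)=[CH:2][C:8](=[O:9])[NH:5]C>>C[C:3](C)([CH:2]=[C:8]=[O:9])[NH:5]C`. The bonds that change in this step: a carbon-nitrogen bond forms, a carbon-nitrogen bond breaks, a carbon-carbon single bond becomes a double bond and a carbon-carbon double bond becomes a single bond; the members of its class, steps that start from one molecule, drawn from two public data sets and recomputed here, share this pattern. In the steps of one class the same bonds change and the same ones share an atom; the members have at most 9 non-hydrogen atoms.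

The reactant is one open-chain molecule. N5 bears one hydrogen and one methyl group, and C8 is its only link to the carbon chain. C8 and C2 stand between N5 and C3, and C3 bears no hydrogen. In this step N5 changes its carbon partner: the N5-C3 bond forms and the N5-C8 bond breaks. C3-C2 drops to a single bond, and C8-C2 rises to a double bond. At the saddle point four of the five labelled atoms form a ring, and O9 lies outside it. The product is a ketene: C8 now bears two double bonds, one to C2 and one to O9, and C3 is a saturated carbon bearing N5, C2 and the two methyl groups.

Measured from the minimum at the reactant end of the path, the two barriers share one level, B3LYP-D3(BJ)/def2-SVP in the gas phase, which also gave geometries and harmonic frequencies; in this class one molecule passes through the saddle point. At absolute zero the vibrations still hold energy, the zero-point energy; its change up to the saddle point corrects the electronic barrier. The electronic barrier of this step, 56.1 kcal/mol, becomes 54.5 kcal/mol with zero-point energy: the correction amounts to -1.6 kcal/mol. Four in five of 165 counted steps of the class show a correction from -2.9 kcal/mol to -1.1 kcal/mol, median -1.8 kcal/mol; this step's correction lies inside that range. With only the electronic barrier of a further step in hand: take off 1.8 kcal/mol, keep 1.1 kcal/mol as margin; at least four of five counted steps lay inside. On this step the rule predicts 54.3 kcal/mol, the calculation finds 54.5 kcal/mol, 0.2 kcal/mol away, inside the margin.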